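I start from the drawing: `C[C:6]#[N+:8][CH2-:5].N#CC[C:4]1=[CH:9]CCCC1>>C[C:6]1=[N:8][CH2:5][C@:4]2(CC#N)CCCC[C@H:9]12`. C6 carries a methyl group and is triple-bonded to N8, which bears the formal plus charge. C5 is a methylene end on N8 and bears the formal minus charge. The other partner is built on a six-membered ring. C4 carries the cyanomethyl group and is double-bonded to C9, and C9 carries one hydrogen. Two new bonds form: C6-C9 and C5-C4. The product has a new five-membered ring fused to the six-membered one.

As drawn, from left to right, this step is a 1,3-dipolar cycloaddition of a nitrile ylide to an alkene.

How high is the climb? Before any number, I go through what a forecaster reasoned from these structures. The forecaster reasoned that the linear dipole would bend readily toward the transition state. It expected that bending to keep the barrier down. The forecaster thought that the quaternary carbon forming at C4 would push the barrier up again.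

And the energy of the whole step? The forecaster reasoned that two pi bonds would give way to two carbon-carbon sigma bonds. It expected the high energy of the dipole to be released as well. The forecaster thought that the quaternary centre would take back a share of that gain.

Now I fix my terms: the level is ωB97M-V/def2-TZVP//B3LYP-D3(BJ)/def2-SVP in the gas phase, the energies are given in electronic energy and a barrier is counted from the separated molecules, unless something else is named. The calculation finds an 8.6 kcal/mol barrier in electronic energy above the separated molecules at ωB97M-V/def2-TZVP//B3LYP-D3(BJ)/def2-SVP in the gas phase. The blind forecast of 10.0 kcal/mol for the barrier in electronic energy above the separated molecules at ωB97M-V/def2-TZVP//B3LYP-D3(BJ)/def2-SVP in the gas phase lies 1.4 kcal/mol over the calculated value and counts as a hit.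

With zero-point energy included, I get a 9.7 kcal/mol barrier in electronic energy with zero-point energy above the separated molecules at ωB97M-V/def2-TZVP//B3LYP-D3(BJ)/def2-SVP in the gas phase. The enthalpy of activation is the heat content of the saddle point minus that of the starting molecules, with vibrations and thermal motion counted in. For enthalpy I write down a 9.2 kcal/mol barrier in enthalpy above the separated molecules at ωB97M-V/def2-TZVP//B3LYP-D3(BJ)/def2-SVP in the gas phase. At B3LYP-D3(BJ)/def2-SVP in the gas phase, enthalpy in place of electronic energy moves the barrier, counted from the separated molecules, by 0.6 kcal/mol: the two values count as about the same.

Now free energy, harmonic treatment first: I arrive at a 22.3 kcal/mol barrier in free energy (harmonic, 1 atm) above the separated molecules at ωB97M-V/def2-TZVP//B3LYP-D3(BJ)/def2-SVP in the gas phase. Treating the low modes after Grimme brings a 22.9 kcal/mol barrier in free energy (low modes after Grimme, 1 atm) above the separated molecules at ωB97M-V/def2-TZVP//B3LYP-D3(BJ)/def2-SVP in the gas phase. The standard state is my next switch. In the harmonic treatment I land on a 20.4 kcal/mol barrier in free energy (harmonic, 1 M) above the separated molecules at ωB97M-V/def2-TZVP//B3LYP-D3(BJ)/def2-SVP in the gas phase. With the Grimme treatment I land on a 21.0 kcal/mol barrier in free energy (low modes after Grimme, 1 M) above the separated molecules at ωB97M-V/def2-TZVP//B3LYP-D3(BJ)/def2-SVP in the gas phase.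

Where does the count begin? I have used the separated molecules so far. From the complex, I count a 13.9 kcal/mol barrier in electronic energy above the complex of the two partners at ωB97M-V/def2-TZVP//B3LYP-D3(BJ)/def2-SVP in the gas phase. Counted from the complex of the two partners the barrier in electronic energy at B3LYP-D3(BJ)/def2-SVP in the gas phase is 7.3 kcal/mol higher than counted from the separated molecules. Keep basis-set superposition in mind: with a double-zeta basis, partners that sit close use each other's basis functions, so the complex and the saddle point both come out a few kcal/mol too low relative to the separated molecules.

Where does the step lead? The path shows a reaction energy that comes to -69.4 kcal/mol in electronic energy between the minima at the two ends of the path at ωB97M-V/def2-TZVP//B3LYP-D3(BJ)/def2-SVP in the gas phase. The geometry level shows a reaction energy that comes to -60.4 kcal/mol in electronic energy between the minima at the two ends of the path at B3LYP-D3(BJ)/def2-SVP in the gas phase. The relaxed molecules show a reaction energy that comes to -76.8 kcal/mol in electronic energy between the separate, relaxed molecules of the two sides at ωB97M-V/def2-TZVP//B3LYP-D3(BJ)/def2-SVP in the gas phase. The blind forecast of -63.0 kcal/mol for the reaction energy in electronic energy between the separate, relaxed molecules of the two sides at ωB97M-V/def2-TZVP//B3LYP-D3(BJ)/def2-SVP in the gas phase lies 13.8 kcal/mol over the calculated value.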